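`COC(=O)c1ccc([S@:8]([CH2:9][CH3:4])=[O:6])cc1`

Start at sulfur. As drawn, S8 carries three groups: the oxygen O6 on a double bond, an ethyl group joined through its methylene carbon C9, and a benzene ring. That six-membered ring bears a methyl ester para to S8, and the ester stands well apart from the reacting atoms, with the ring between them. S8 is drawn as a stereocentre. Next to C9 sits C4, the methyl end of the ethyl group, with three hydrogens, one of them named H4. The reaction as drawn is `COC(=O)c1ccc([S@:8]([CH2:9][CH3:4])=[O:6])cc1>>[CH2:4]=[CH2:9].COC(=O)c1ccc([S:8][OH:6])cc1`.

The step drawn here, read from left to right, is a sulfoxide syn elimination.

One molecule goes in and two come out, and no outside reagent appears in the drawn step. In the reactant, O6 and C4 are linked through S8 and C9, and H4 is the atom that passes from one end of that chain to the other. Two bonds break in the same step: H4-C4, which releases H4 from carbon, and C9-S8, which takes the two-carbon unit off sulfur. One bond forms, H4-O6, while C4-C9 rises to a double bond and S8-O6 drops to a single bond. The ester, the ring and the bond from the ring to S8 are carried through as drawn. The products are ethene, with C4 and C9 now joined by a double bond, and a sulfenic acid, in which S8 bears the ring and O6, and O6 bears the former H4.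

Electronic energies in the gas phase, barriers from the reactant at its lowest located minimum; both levels on geometries from B3LYP-D3(BJ)/def2-SVP. The barrier of this step: 23.2 kcal/mol at B3LYP-D3(BJ)/def2-SVP; 35.4 kcal/mol at ωB97M-V/def2-TZVP; the move, +12.2 kcal/mol. Of its class 48 steps are computed alike: for them that move has a median of +12.1 kcal/mol, and eight of ten lie between +10.3 kcal/mol and +13.9 kcal/mol: this step lies inside that span. In eight of ten or more of these steps the class's median, added to the barrier at B3LYP-D3(BJ)/def2-SVP, gave the barrier at ωB97M-V/def2-TZVP to within 1.8 kcal/mol: on a next step of the class computed alike allow for that much. For this step the sum is 35.3 kcal/mol and the barrier at ωB97M-V/def2-TZVP 35.4 kcal/mol: 0.1 kcal/mol apart, within the allowance; without the median added the miss is 12.2 kcal/mol; this step is itself among the 48 steps counted.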